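`C/[N:6]=[N+:2](\C)[N-:3]C(=O)C(F)(F)F.C/[CH:1]=[CH:9]/CC#N`

Read off the drawing, the azimine bears a methyl group on N6, a methyl group on the central N2 and a trifluoroacetyl group on N3, while the alkene bears a methyl group on C1 and a cyanomethyl group on C9: `C/[N:6]=[N+:2](\C)[N-:3]C(=O)C(F)(F)F.C/[CH:1]=[CH:9]/CC#N>>C[N:6]1[N:2](C)[N:3](C(=O)C(F)(F)F)[C@H:9](CC#N)[C@H:1]1C`. As drawn, from left to right, this step is a 1,3-dipolar cycloaddition of an azimine to an alkene. The azimine `C/[N:6]=[N+:2](\C)[N-:3]C(=O)C(F)(F)F` is a chain of three nitrogen atoms, N6, N2 and N3. N6 is doubly bonded to N2, N2 carries the formal positive charge, and N3 carries the formal negative charge. The carbonyl carbon of the trifluoroacetyl group is attached directly to N3, and the three fluorine atoms stand on the carbon next to that carbonyl. The alkene `C/[CH:1]=[CH:9]/CC#N` has its double bond between C1 and C9, each of these carbons bears one hydrogen, and the two substituents are drawn trans across the double bond. The methylene carbon of the cyanomethyl group lies between C9 and the cyano group. The two ends of the nitrogen chain are the atoms that meet the alkene: N6 bonds to C1, and N3 bonds to C9. N6-C1 forms and N3-C9 forms in the same step. N6-N2 drops to a single bond, and C1-C9 drops to a single bond. The product `C[C@@H:1]1[C@@H:9](CC#N)[N:3](C(=O)C(F)(F)F)[N:2](C)[N:6]1C` holds a new five-membered ring of N6, N2, N3, C9 and C1; it is neutral as drawn, with no formal charge on any atom, and C1 and C9 are drawn as stereocentres. The transition state of this step has the endo shape. Geometries from B3LYP-D3(BJ)/def2-SVP; on them electronic energies in the gas phase, barriers from the separated molecules. The barrier of this step: 5.3 kcal/mol at B3LYP-D3(BJ)/def2-SVP; 14.7 kcal/mol at ωB97M-V/def2-TZVP; the move, +9.4 kcal/mol. Over 154 steps of the class, computed alike, that change has a median of +7.6 kcal/mol; its middle eight tenths run from +5.4 kcal/mol to +9.5 kcal/mol: this step lies inside that span. In eight of ten or more of these steps the class's median, added to the barrier at B3LYP-D3(BJ)/def2-SVP, gave the barrier at ωB97M-V/def2-TZVP to within 2.2 kcal/mol: on a next step of the class computed alike allow for that much. For this step too the sum came within the allowance: 12.9 kcal/mol, 1.8 kcal/mol from its barrier at ωB97M-V/def2-TZVP.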